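Which bonds change in `C[N+:6](=[CH2:2])[N-:1]C(=O)C(F)(F)F.CO[C:5](C)=[CH2:7]>>CO[C@:5]1(C)[CH2:2][N:6](C)[N:1](C(=O)C(F)(F)F)[CH2:7]1`, and how does the barrier of this step stand between two kinds of calculation and among the steps of its class?

As drawn, from left to right, this step is a 1,3-dipolar cycloaddition of an azomethine imine to an alkene.

Two bonds have to be made, C2-C5 and N1-C7. C2-N6 drops to a single bond, and C5-C7 drops to a single bond. The dipole is `C[N+:6](=[CH2:2])[N-:1]C(=O)C(F)(F)F`. Its C2 is a methylene end, double-bonded to N6, which carries the formal positive charge and a methyl group. N1, joined to N6, carries the formal negative charge and a trifluoroacetyl group. The alkene is `CO[C:5](C)=[CH2:7]`. Its C5 bears a methoxy group and a methyl group, and C7 is a methylene end with two hydrogens. Each new bond joins one end of the dipole to one end of the alkene: C2 is joined to the substituted alkene carbon C5, and N1 to the unsubstituted carbon C7.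

The product `CO[C@:5]1(C)[CH2:2][N:6](C)[N:1](C(=O)C(F)(F)F)[CH2:7]1` has a new ring of five atoms, with N1 and N6 adjacent in it. C5 is now a saturated ring carbon bearing the methoxy and methyl groups, and C2 and C7 are ring methylene groups. Both nitrogens are neutral, N6 bearing the methyl group and N1 the trifluoroacetyl group.

On geometries from B3LYP-D3(BJ)/def2-SVP throughout: electronic energies in the gas phase, with barriers from the separated molecules. 13.0 kcal/mol at B3LYP-D3(BJ)/def2-SVP, 18.6 kcal/mol at B3LYP-D3(BJ)/def2-TZVP: this step's barrier moves by +5.6 kcal/mol between the two. The 97 steps of its class computed alike show +4.2 kcal/mol in the median for that change, eight of ten between +3.5 kcal/mol and +5.0 kcal/mol: this step lies over the upper end of that span. For a next step computed alike expect the barrier at B3LYP-D3(BJ)/def2-TZVP within 0.8 kcal/mol of its barrier at B3LYP-D3(BJ)/def2-SVP plus the class's median: in the class itself that held for eight of ten or more of the steps. Taken as it is, this step's barrier at B3LYP-D3(BJ)/def2-SVP misses the one at B3LYP-D3(BJ)/def2-TZVP by 5.6 kcal/mol; once the median is added the distance is 1.4 kcal/mol (the sum: 17.2 kcal/mol): outside the allowance. This step is not among the 97 steps counted.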